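A: Start from the drawing, `C[C:5](C)=[C:4](O)[NH:3][C:8](N)=O`. C5 carries two methyl groups and is double-bonded to C4. C4 bears a hydroxyl group and is joined to N3. N3 has one hydrogen and holds the carbamoyl carbon C8, which carries its carbonyl oxygen and an amino group.

B: And the product?

A: `[H]/[N:3]=[C:4](\O)[C:5](C)(C)[C:8](N)=O`. The carbamoyl group has moved from nitrogen to carbon. C8-C5 forms and N3-C8 breaks. As drawn, N3-C4 rises to a double bond and C4-C5 drops to a single bond. C5 ends with four carbon neighbours.

B: The reacting atoms are C5, C4, N3 and C8, so the transition state has a ring of four atoms. What would one expect from the structures alone?

A: A forecaster who saw only the structures reasoned that C5 would attack the carbonyl carbon C8 as a nucleophile. It reasoned that the carbonyl group could take up the incoming electron density, so that N3-C8 should lengthen only once C8-C5 bonding has built up. The forecaster therefore expected C8-C5 to change before N3-C8. It also expected two stages, a bond-forming one and then a bond-breaking one, through a single transition state.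

B: What about the height and the place of the transition state?

A: The forecaster thought the four-membered arrangement should be costly and that the methyl groups on C5 would get in the way of the carbamoyl group. It argued that the amide carbonyl should be a poor electrophile and that the driving force would be small. The transition state was expected to be central.

B: Then let us walk the path. We need conventions before anything else.

A: For the energies, the level is B3LYP-D3(BJ)/def2-SVP in the gas phase and the energies are given in electronic energy, unless something else is named; a barrier is counted from the minimum at the reactant end of the path. For the bonds, by bond order is meant the Wiberg bond order in the IAO basis.

B: Where do C8 and C5 stand at the start of the stretch in which the bonds change?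

A: The computed path answers with a point at its opening: 1% into the stretch of the path in which the bonds change, the electronic energy at B3LYP-D3(BJ)/def2-SVP in the gas phase stands at 34.7 kcal/mol above the minimum at the reactant end of the path; C8-C5 is 2.56 Å long (bond order 0.04), N3-C8 is 1.43 Å long (0.99).

B: Next I want the top of the profile, and the same two bonds there.

A: On the location, the transition state lies at 49% of the stretch of the path in which the bonds change. At that place on the path, 49% into the stretch of the path in which the bonds change, the electronic energy at B3LYP-D3(BJ)/def2-SVP in the gas phase stands at 57.6 kcal/mol above the minimum at the reactant end of the path; C8-C5 is 1.99 Å long (bond order 0.46), N3-C8 is 1.54 Å long (0.78).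

B: Which of the two bonds has come further at that geometry?

A: By the bond orders, at the transition state, C8-C5 is further along than N3-C8. The midpoints of the two changes can be given as well: C8-C5 reaches half of its change at 49% of the stretch of the path in which the bonds change, and N3-C8 reaches half of its change at 66% of that stretch.

B: So to the sequence.

A: The blind forecast that C8-C5 would change before N3-C8 along the path holds: along the path N3-C8 lags behind C8-C5.

B: Is there a division of the path into parts?

A: Regarding the shape of the path, the forecast that the path would run in two stages does not hold: the path runs in one stage.

B: And the character of the transition state?

A: Here the criterion is the progress of the bonds: the forecast that the transition state would be central does not hold: judged by how far the bond changes have come, the transition state is early.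

B: That leaves the climb itself.

A: The optimised path has a barrier in electronic energy above the minimum at the reactant end of the path at B3LYP-D3(BJ)/def2-SVP in the gas phase that comes to 57.6 kcal/mol. A single-point refinement on the same geometries yields a barrier in electronic energy above the minimum at the reactant end of the path at ωB97M-V/def2-TZVP//B3LYP-D3(BJ)/def2-SVP in the gas phase that comes to 56.3 kcal/mol.

B: And the estimate of the height?

A: As to the height, the blind forecast of 33.0 kcal/mol for the barrier in electronic energy above the minimum at the reactant end of the path at B3LYP-D3(BJ)/def2-SVP in the gas phase came out 24.6 kcal/mol too low.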